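The reaction `CC(=O)[C-:8]([N+:5](CC(C)C)=[CH2:2])[C:6](C)=[O:7]>>CC(=O)[C:8]1=[C:6](C)[O:7][CH2:2][N:5]1CC(C)C` starts from a carbon, C8, that carries two acetyl groups and the nitrogen N5. As drawn, from left to right, this step is a ring closure of an acyl azomethine ylide to a 4-oxazoline. The reactant `[CH2:2]=[N+:5](CC(C)C)[C-:8](C(C)=O)[C:6](C)=[O:7]` is an open chain with a formal negative charge on C8 and a formal positive charge on N5. Beyond C8, N5 bears an isobutyl group and a double bond to C2, a methylene carbon at the end of the chain. In one of the two acetyl groups, the carbonyl carbon is labelled C6 and its oxygen O7, and a methyl group sits on C6. The other acetyl group carries no labels on its atoms. The product `CC(=O)[C:8]1=[C:6](C)[O:7][CH2:2][N:5]1CC(C)C` has no formal charges and holds a five-membered ring made up of C8, C6, O7, C2 and N5. The one new bond is C2-O7, which closes this ring and leaves C2 as the link between O7 and N5. No bond breaks. N5-C2 drops to a single bond. C6-O7 drops to a single bond as well, and O7 is a ring oxygen in the product. C8-C6 rises to a double bond. All energies are electronic energies in the gas phase; reaction energies are differences between the reactant and the product, each at its lowest located minimum; both levels are run on one set of geometries, from B3LYP-D3(BJ)/def2-SVP. This step's reaction energy is -13.2 kcal/mol at M06-2X/def2-TZVP and -14.4 kcal/mol at ωB97M-V/def2-TZVP, a shift of -1.2 kcal/mol. Over 55 counted steps of this class, the median shift is -1.2 kcal/mol and eight of ten fall between -1.5 kcal/mol and -0.7 kcal/mol; this step, one of those counted, lies inside that span. For a further step in this class, the class's rule gives that step's reaction energy at ωB97M-V/def2-TZVP as the one at M06-2X/def2-TZVP less 1.2 kcal/mol; 0.5 kcal/mol is the margin, that span's farthest reach from its median; the margin tells how well the one level can stand in for the other in this class, not how accurate either is. On this step -13.2 kcal/mol less 1.2 kcal/mol gives -14.4 kcal/mol, which is the value computed at ωB97M-V/def2-TZVP to the tenth; if the 1.2 kcal/mol is left out, the gap comes to 1.2 kcal/mol.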